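`[C-:8]#[O+:6].C=[C:5](N(C)C)[NH2:2]`

As drawn, C5 of `C=[C:5](N(C)C)[NH2:2]` carries three groups: a methylene end joined by a double bond, a dimethylamino group, and an amino group whose nitrogen, N2, bears two hydrogens. The partner is carbon monoxide, `[C-:8]#[O+:6]`, in which C8 and O6 share a triple bond, with a formal negative charge on C8 and a formal positive charge on O6. The reaction as drawn is `[C-:8]#[O+:6].C=[C:5](N(C)C)[NH2:2]>>C=[C:5](N(C)C)[C:8](=[O:6])[NH2:2]`. The class of this step gathers steps that start from two molecules, drawn from a public data set and recomputed at one level, in each of which, as here, a carbon-carbon bond forms, a carbon-nitrogen bond forms, a carbon-nitrogen bond breaks and a carbon-oxygen triple bond becomes a double bond. In the steps of one class the same bonds change and the same ones share an atom; the members have at most 10 non-hydrogen atoms.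

Two reactants give one product, and that product holds every atom of both. C8-C5 forms, C8-N2 forms and C5-N2 breaks. These three bonds link the same three atoms, C5, N2 and C8. At the saddle point those three atoms form a ring, and O6 lies outside it. C8-O6 is drawn as a triple bond in the reactant and as a double bond in the product, which carries no formal charge. New in the product is an amide group on C5: C8 bears O6 through the double bond, N2 through a single bond, and C5 through the other new bond. C5 now bears C8 in the place of N2, and N2 bears C8 and its two hydrogens.

One level throughout, B3LYP-D3(BJ)/def2-SVP, geometries and harmonic frequencies included; 298.15 K, ideal gases at 1 atm each; in this class two molecules meet at the saddle point; each barrier is taken from the separated molecules. From electronic to Gibbs free energy a barrier adds three changes: zero-point energy, thermal enthalpy, and entropy times minus the temperature. This step's barrier: 75.4 kcal/mol in electronic energy, 84.6 kcal/mol in free energy; the correction is +9.2 kcal/mol. By itself the entropy term is +10.3 kcal/mol: two molecules that moved freely are one unit at the saddle point, and that motion is now vibration. Over 66 counted steps of the class: a median correction of +10.5 kcal/mol, +9.5 kcal/mol to +11.4 kcal/mol for four in five; this step's correction lies under that range. A margin of 1.0 kcal/mol around the electronic barrier plus 10.5 kcal/mol took in at least four in five of these steps: keep it for a further step. Checked on this step itself: 85.9 kcal/mol from the rule, 84.6 kcal/mol from the calculation, a distance of 1.3 kcal/mol, outside the margin. B3LYP-D3(BJ)/def2-SVP puts this step's electronic barrier too low: on the same geometries ωB97M-V/def2-TZVP gives 84.1 kcal/mol.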